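I start with what is drawn. `[CH2:2]=[C:6](CO)C(=O)OC` has one carbon-carbon double bond, C6 to C2. C6 carries two groups, the ester group and a hydroxymethyl group. C2 is a bare methylene end. The partner is `[N-:7]=[N+:8]=[O:9]`, a chain of three atoms. N7 sits at one end with a formal negative charge. N8 sits in the middle with a formal positive charge. O9 sits at the other end. Both ends of the chain can reach the two alkene carbons, so a ring of five atoms can close in two ways.

I write the change down for each way. On the substituted carbon at oxygen path, O9-C6 forms and N7-C2 forms, and the ring of `COC(=O)[C@:6]1(CO)[CH2:2][N:7]=[N:8][O:9]1` closes. On the substituted carbon at nitrogen path, O9-C2 forms and N7-C6 forms, and the ring of `COC(=O)[C@:6]1(CO)[CH2:2][O:9][N:8]=[N:7]1` closes. In both, C6-C2 drops to a single bond and O9-N8 drops to a single bond. The fork lies in which end of the chain meets which carbon.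

What should the structures alone suggest? The forecaster reasoned, probably mistakenly, that N7 was the nucleophilic end of the chain, which in nitrous oxide is usually taken to be the oxygen. It reasoned that the ester group would pull electron density out of the double bond and leave the most positive character on C2. The forecaster expected N7 to reach for C2. It reasoned that negative charge developing on C6 would be stabilised by the ester group. O9 should then close onto C6. The forecaster thought that a carbon with two substituents should take the smaller end of the chain, and it judged O9 to be that end. In the rival path the forecaster expected negative charge to build at C2 with no stabilising group beside it. The forecaster expected that the substituted carbon at oxygen path would have the lower barrier.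

The level is ωB97M-V/def2-TZVP//B3LYP-D3(BJ)/def2-SVP in the gas phase and the energies are given in electronic energy, unless something else is named; a barrier is counted from the separated molecules. The blind forecast that the substituted carbon at oxygen path would have the lower barrier does not hold: the barrier in electronic energy above the separated molecules at ωB97M-V/def2-TZVP//B3LYP-D3(BJ)/def2-SVP in the gas phase on the substituted carbon at nitrogen path, 27.8 kcal/mol, and that on the substituted carbon at oxygen path, 27.9 kcal/mol, are about the same.

I want the gap itself. The barrier in electronic energy above the separated molecules at ωB97M-V/def2-TZVP//B3LYP-D3(BJ)/def2-SVP in the gas phase of the substituted carbon at oxygen path and that of the substituted carbon at nitrogen path lie 0.1 kcal/mol apart, which counts as about the same. The substituted carbon at nitrogen path and the substituted carbon at oxygen path lie too close to name a winner. I commit to that and move on to the saddle points.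

At each one the reacting atoms form a ring of five atoms. The bond orders are of Wiberg's kind, in the IAO basis and the charges are IAO charges, at B3LYP-D3(BJ)/def2-SVP. How far along is each? The transition state is central in both paths. I ask what the two structures share. The two paths are about the same in the mean share of their change in bond order that the two forming bonds have made and the charge on N7, all at the transition state. Then I give my attention to what differs. The two new bonds at each saddle point raise the question of balance. The synchronicity at the transition state of the substituted carbon at oxygen path, 0.79, is smaller than that at the transition state of the substituted carbon at nitrogen path, 0.99.

I turn to the charges. I take O9 next, the oxygen end of the chain. The charge on O9 at the transition state of the substituted carbon at nitrogen path, -0.26 e, is more positive than that at the transition state of the substituted carbon at oxygen path, -0.29 e. Then come the two alkene carbons. Here the calculation has C6 with a charge of 0.01 e at the transition state of the substituted carbon at oxygen path beside C2 with a charge of -0.24 e. Its rival carries C6 with a charge of -0.05 e at the transition state of the substituted carbon at nitrogen path and C2 with a charge of -0.18 e. The guess on where negative charge would build is not borne out: each carbon is less negative on the path where it was expected to gain that charge.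

Then I look at what the two rings amount to as products. The reaction energy in electronic energy between the separate, relaxed molecules of the two sides at ωB97M-V/def2-TZVP//B3LYP-D3(BJ)/def2-SVP in the gas phase on the substituted carbon at nitrogen path, -9.5 kcal/mol, is higher than that on the substituted carbon at oxygen path, -11.6 kcal/mol.

One more check remains, on the barriers. The barrier in electronic energy above the separated molecules at B3LYP-D3(BJ)/def2-SVP in the gas phase on the substituted carbon at nitrogen path, 23.1 kcal/mol, and that on the substituted carbon at oxygen path, 22.4 kcal/mol, are about the same.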